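`CCC(=O)c1cccc([C:8]#[N+:2][S-:6])c1.Cl[C:1]#[CH:7]>>CCC(=O)c1cccc(-[c:8]2[n:2][s:6][cH:7][c:1]2Cl)c1`

`CCC(=O)c1cccc([C:8]#[N+:2][S-:6])c1.Br[C:1]#[CH:7]>>CCC(=O)c1cccc(-[c:8]2[n:2][s:6][cH:7][c:1]2Br)c1`

The two reactions drawn here belong to one class: read from left to right, each is a 1,3-dipolar cycloaddition of a nitrile sulfide to an alkyne.

The nitrile sulfide is the same in the chloro member and the bromo member. Its chain of three atoms runs C8, N2, S6, with a triple bond between C8 and N2, a formal positive charge on N2 and a formal negative charge on S6. C8 carries a benzene ring, and a propanoyl group stands on that ring in the meta position relative to C8. The carbonyl group of this propanoyl chain keeps all its bonds in both reactions. The second reactant in each member is a terminal alkyne with a triple bond between C1 and C7, and C7 carries a hydrogen atom. No bond breaks in either reaction. Two bonds form: C8-C1 joins the carbon of the nitrile sulfide to the alkyne carbon that bears the halogen, and S6-C7 joins the sulfur to the alkyne carbon that bears hydrogen. The triple bonds of the reactants, C8-N2 and C1-C7, stand as ring bonds in the product. The one group that differs sits on C1: a chlorine atom in the chloro member, a bromine atom in the bromo member. That group stands directly on a reacting atom, at one end of the new bond C8-C1. Each product holds a five-membered isothiazole ring. Around this ring the atoms run C8, N2, S6, C7, C1, with the substituted benzene ring on C8 and hydrogen on C7.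

All barriers here come from one level, B3LYP-D3(BJ)/def2-SVP, in the gas phase; each structure is optimised at B3LYP-D3(BJ)/def2-SVP, and the harmonic frequencies are computed on it at the same level; which barrier is the lower is said only for gaps over 1.0 kcal/mol; a barrier means, for both members, the height above the separated molecules; to get the zero-point-corrected energy, the harmonic vibrations' zero-point energy is added to the electronic energy.

For the chloro member the barrier in electronic energy is 7.6 kcal/mol, for the bromo member it is 9.1 kcal/mol: the two lie 1.5 kcal/mol apart, and the chloro member has the lower barrier.

The chloro member's barrier stands at 8.0 kcal/mol and the bromo member's at 9.5 kcal/mol in the zero-point-corrected energy; the chloro member's is the lower by 1.5 kcal/mol.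

The change from electronic energy to the zero-point-corrected energy moves the chloro member's barrier by +0.4 kcal/mol and the bromo member's by +0.4 kcal/mol: taken as the bromo member's barrier less the chloro member's, the gap is +1.5 kcal/mol before the change and after, no move to the tenth.

Taking the counted pairs of the class together, 312 pairs of 247 reactions, the same change of the kind of energy moves a barrier by 0.4 kcal/mol in the median and a pair's gap by 0.1 kcal/mol, sizes without sign; eight of ten gaps move by 0.3 kcal/mol or less; 99 of the pairs have a gap that is called in electronic energy: in the zero-point-corrected energy the order is kept in 96 of these, turned round in none and too close to call in 3; this pair is among those counted.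

As for a further pair of this class, the estimate of the gap in the zero-point-corrected energy is the gap in electronic energy, to within 0.3 kcal/mol in eight cases of ten; the barriers themselves move at least twice as far: 0.4 kcal/mol in the median against 0.1 kcal/mol; what is counted is how the change of the kind of energy carries through a pair, not the error of the harmonic treatment.

Here the gap moves by 0.0 kcal/mol and so lies within the 0.3 kcal/mol that eight of ten keep; the chloro member has the lower barrier in electronic energy and in the zero-point-corrected energy alike: the order holds.

How often such an estimate holds was counted on some computed cases of the class; for further cases it may hold less often.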